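On the left of `N#CC/C=[C:2]1/[CH2:8][C:7](=O)[O:3]1>>N#CCC=[C:2]=[CH2:8].O=[C:7]=[O:3]`, C2 bears an exocyclic double bond to a methine carbon, which carries a cyanomethyl group, and C2 is also bonded to the ring methylene C8 and the ring oxygen O3; C7 is a carbonyl carbon, bonded to C8 and O3. The lactone ring of the reactant has four members. The step drawn here, read from left to right, is a loss of carbon dioxide from a 4-alkylidene beta-lactone to an allene. On the right stand two molecules. One is the allene, whose chain runs from the cyano group through a methylene carbon and the methine carbon to C2 and on to C8, now a terminal methylene. The other is carbon dioxide, which holds C7, O3 and the carbonyl oxygen. C8-C7 breaks, and O3-C2 breaks. No new bond joins atoms that were unbonded in the reactant: C8-C2 rises to a double bond, and C7-O3 rises to a double bond. Reaction energies are differences between the separate, relaxed molecules of the two sides; the geometries come from B3LYP-D3(BJ)/def2-SVP and stay the same at both levels; the energies are electronic, in the gas phase. This step's reaction energy is -0.1 kcal/mol at M06-2X/def2-TZVP and 1.3 kcal/mol at ωB97M-V/def2-TZVP; that is a shift of +1.4 kcal/mol; the two levels give the reaction energy opposite signs. For this class (60 counted steps), the median shift is +1.5 kcal/mol and eight of ten fall between +1.3 kcal/mol and +2.1 kcal/mol; among those counted, this step lies inside that span. On a further step of the class, the reaction energy at ωB97M-V/def2-TZVP is estimated as the one at M06-2X/def2-TZVP plus 1.5 kcal/mol, give or take 0.6 kcal/mol, as far as that span reaches from the median; what the margin covers is the shift's spread among the counted steps, not the error of either level. Worked on this step, -0.1 kcal/mol plus 1.5 kcal/mol makes 1.4 kcal/mol; at ωB97M-V/def2-TZVP the calculation gives 1.3 kcal/mol; the difference, 0.1 kcal/mol, is inside the margin.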